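The ring `O=c1o[cH:7][cH:8][cH:4][cH:3]1` has C3 beside the carbonyl carbon and C7 beside the ring oxygen, and these two atoms are the ends of its diene unit. The alkene `CC/[CH:1]=[CH:6]/[N+](=O)[O-]` carries a nitro group on C6 and an ethyl group on C1. The whole ethyl reaction is drawn as `O=c1o[cH:7][cH:8][cH:4][cH:3]1.CC/[CH:1]=[CH:6]/[N+](=O)[O-]>>CC[C@H:1]1[C@H:7]2OC(=O)[C@H:3]([CH:4]=[CH:8]2)[C@@H:6]1[N+](=O)[O-]`. Two bonds form, C3-C6 and C7-C1. C6-C1, C3-C4 and C7-C8 drop to single bonds, and C4-C8 rises to a double bond. The drawn product holds a carbon ring of six atoms, bridged by the ester unit of the former ring.

The second reaction changes one group. Its alkene, `O=[N+]([O-])/[CH:6]=[CH:1]/C(F)(F)F`, has a trifluoromethyl group in place of the ethyl group on C1, while the nitro group stays on C6 and the ring partner is unchanged. The varied group therefore sits directly on an atom that gains a bond, and next to C6, which gains a bond too.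

What does this exchange do to the barrier? Which of the two new bonds does it touch at the transition state? How evenly do the two bonds change in each member, and where does each reaction end?

For the energies that follow, unless something else is named, an energy here is an electronic energy at ωB97M-V/def2-TZVP on geometries from B3LYP-D3(BJ)/def2-SVP in the gas phase, and a barrier is counted from the separated molecules. In the calculation, from the ethyl member to the trifluoromethyl member the barrier in electronic energy above the separated molecules at ωB97M-V/def2-TZVP//B3LYP-D3(BJ)/def2-SVP in the gas phase goes down by 2.4 kcal/mol, from 18.6 kcal/mol to 16.2 kcal/mol. For the transition states, bond orders are Wiberg bond orders in the IAO basis, at B3LYP-D3(BJ)/def2-SVP.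

The bond at the varied carbon is C7-C1. How long is it in each member? C7-C1 at the transition state of the trifluoromethyl member, 2.14 Å, is longer than that bond at the transition state of the ethyl member, 2.08 Å. Turning to C3-C6, the bond at the nitro-bearing carbon, the two members are about the same in the C3-C6 distance and the mean share of their change in bond order that the two forming bonds have made, all at the transition state. Set against each other within one member, the distances give this: C7-C1 at the transition state of the ethyl member, 2.08 Å, is shorter than C3-C6, 2.28 Å, and C7-C1 at the transition state of the trifluoromethyl member, 2.14 Å, is shorter than C3-C6, 2.26 Å.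

How evenly do the two bonds change? The synchronicity at the transition state of the ethyl member, 0.85, is smaller than that at the transition state of the trifluoromethyl member, 0.91.

The reactions end in `CC[C@@H]1[C@@H]([N+](=O)[O-])[C@H]2C=C[C@@H]1OC2=O` for the ethyl member and `O=C1O[C@@H]2C=C[C@H]1[C@@H]([N+](=O)[O-])[C@@H]2C(F)(F)F` for the trifluoromethyl member. For these ends, the reaction energy in electronic energy between the separate, relaxed molecules of the two sides at ωB97M-V/def2-TZVP//B3LYP-D3(BJ)/def2-SVP in the gas phase for the ethyl member, -30.2 kcal/mol, is higher than that for the trifluoromethyl member, -34.2 kcal/mol. The calculation also finds that the barrier in electronic energy above the separated molecules at B3LYP-D3(BJ)/def2-SVP in the gas phase for the ethyl member, 14.1 kcal/mol, is higher than that for the trifluoromethyl member, 10.3 kcal/mol.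

Does the C7-C1 distance at the transition state go along with the barrier?

In this pair the lower barrier in electronic energy above the separated molecules at ωB97M-V/def2-TZVP//B3LYP-D3(BJ)/def2-SVP in the gas phase goes with the longer C7-C1 distance at the transition state.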